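In `COC(=O)O[C:2]([CH2:8][CH2:3][CH:6]=[CH2:4])=[CH2:5]` a chain of six carbon atoms runs C5, C2, C8, C3, C6, C4, with a double bond at each end and two methylene groups, C8 and C3, in the middle. C2 carries the oxygen of a methyl carbonate group; C6 carries only hydrogen. In the step, C4-C5 forms and C3-C8 breaks. C2-C5 drops to a single bond and C4-C6 drops to a single bond, while C8-C2 rises to a double bond and C6-C3 rises to a double bond. The carbonate oxygen stays on C2 throughout, and the product `C=CCCC(=C)OC(=O)OC` is written with the same connectivity as the reactant. At the transition state the reacting atoms form a ring of six atoms in a boat shape.

The forecaster reasoned that a step returning the same compound should leave the energy of the two sides unchanged. For the barrier, the forecaster argued that the boat sets the two three-carbon halves eclipsed over one another, and that repulsion between their middle carbons would place it above the chair alternative of an unsubstituted chain. The forecaster thought that the oxygen on C2 could feed electron density into the six-centre array, and that this would take a little off the boat value.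

An energy is now needed, and its convention comes with it: energies are given in electronic energy at ωB97M-V/def2-TZVP//B3LYP-D3(BJ)/def2-SVP in the gas phase, unless something else is named, and a barrier is counted from the reactant at its lowest located minimum. On the balance of the two sides, the blind forecast of 0.0 kcal/mol for the reaction energy in electronic energy between the separate, relaxed molecules of the two sides at ωB97M-V/def2-TZVP//B3LYP-D3(BJ)/def2-SVP in the gas phase was exactly right, which counts as a hit. For the saddle point the calculation gives a barrier in electronic energy above the reactant at its lowest located minimum at ωB97M-V/def2-TZVP//B3LYP-D3(BJ)/def2-SVP in the gas phase that comes to 45.1 kcal/mol. The blind forecast of 41.0 kcal/mol for the barrier in electronic energy above the reactant at its lowest located minimum at ωB97M-V/def2-TZVP//B3LYP-D3(BJ)/def2-SVP in the gas phase was 4.1 kcal/mol too low.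

The same saddle point carries other values once the kind of energy changes. With vibrations at their lowest level included, going from electronic energy to electronic energy with zero-point energy at B3LYP-D3(BJ)/def2-SVP in the gas phase lowers the barrier, counted from the reactant at its lowest located minimum, by 1.4 kcal/mol. With the thermal terms added, going from electronic energy to enthalpy at B3LYP-D3(BJ)/def2-SVP in the gas phase lowers the barrier, counted from the reactant at its lowest located minimum, by 1.8 kcal/mol. The free energy of activation is the difference in free energy between the saddle point and the reactant, and it is the quantity that enters a rate expression. Here the computed result is a barrier in free energy (harmonic, 1 atm) above the reactant at its lowest located minimum at ωB97M-V/def2-TZVP//B3LYP-D3(BJ)/def2-SVP in the gas phase that comes to 43.6 kcal/mol. When the low modes are treated after Grimme, the outcome is a barrier in free energy (low modes after Grimme, 1 atm) above the reactant at its lowest located minimum at ωB97M-V/def2-TZVP//B3LYP-D3(BJ)/def2-SVP in the gas phase that comes to 44.0 kcal/mol. With the standard state changed, the harmonic value is a barrier in free energy (harmonic, 1 M) above the reactant at its lowest located minimum at ωB97M-V/def2-TZVP//B3LYP-D3(BJ)/def2-SVP in the gas phase that comes to 43.6 kcal/mol.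

There remains the question of where the climb begins. Followed back along its path, the saddle point shows a barrier in electronic energy above the minimum at the reactant end of the path at ωB97M-V/def2-TZVP//B3LYP-D3(BJ)/def2-SVP in the gas phase that comes to 44.7 kcal/mol.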